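Two drawings open the account: the first reaction is `C[NH:9][C@@H:3](N)[NH:11][C:2]#N>>[H]/[N:11]=[CH:3]/N.C[NH:9][C:2]#N`, and the second reaction is `C=[C:12]([NH:10]C)[CH:5](N)[CH:14]=[CH2:4]>>N/[CH:5]=[CH:14]\[CH3:4].C=[C:12]=[N:10]C`. Both start from a small neutral molecule built of carbon, nitrogen and hydrogen alone, and in both a single molecule comes apart into two.

The first reaction starts from one carbon that carries three nitrogens and one hydrogen. That carbon is C3, a stereocentre as drawn. Its three nitrogens are not alike. N9 bears a methyl group and one hydrogen. The plain amino group bears two hydrogens and has no label. N11 bears one hydrogen and the cyano group, whose carbon is C2. Read along the chain, the reactant runs from the methyl group through N9 to C3, on through N11 to C2, and ends at the nitrile nitrogen. N11 and C2 make up a cyanamide unit: a nitrogen bound to a cyano carbon.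

Now the right-hand side. The cyano group has left N11 and sits on N9, so N9-C2 forms and the N11-C2 bond breaks. C3 parts from the methylated nitrogen: the C3-N9 bond breaks. C3-N11 rises to a double bond. One bond forms, two break, and one changes its order. All of these run among N9, C3, N11 and C2, and these reacting atoms form a ring of four atoms at the transition state. No hydrogen changes its partner: N9, N11 and C3 each keep the hydrogens they started with.

Two molecules stand at the end. One holds C3 with its double bond to N11 and the untouched amino group, an amidine, and the carbon-nitrogen double bond in it is new. The other holds the methyl group, N9 and the cyano group: a cyanamide again, now on the methylated nitrogen. The stereocentre at C3 is gone, and C3 now carries a hydrogen, the amino group and N11.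

All barriers here stand at ωB97M-V/def2-TZVP on geometries from B3LYP-D3(BJ)/def2-SVP in the gas phase; each barrier is counted from the minimum at the reactant end of the path. A frequency calculation at B3LYP-D3(BJ)/def2-SVP gives the zero-point and thermal terms; the temperature is 298.15 K. From electronic energy to free energy, the first reaction's barrier in kcal/mol reads 62.0 (electronic energy), 59.9 (zero-point energy added), 59.7 (enthalpy), 60.1 (free energy, harmonic, 1 atm), 60.2 (free energy, low modes after Grimme, 1 M).

The second reaction starts from a chain of five carbons with a double bond at each end and two nitrogen groups in between. C5 stands in the middle of the chain and bears a hydrogen and a plain amino group. C12, on one side of it, carries a methylene end and N10, and N10 bears a methyl group and H10. That part of the molecule is an enamine: a nitrogen on a carbon of a double bond. On the other side of C5, C14 bears one hydrogen and is double-bonded to C4, the other methylene end.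

H10 is the atom on the move: N10-H10 breaks and C4-H10 forms, which takes H10 from nitrogen to a methylene end. The chain itself comes apart where the C12-C5 bond breaks. Three bonds change their order. N10-C12 rises to a double bond, C5-C14 rises to a double bond, and C4-C14 drops to a single bond. The reacting atoms are H10, N10, C12, C5, C14 and C4, and they form a ring of six atoms at the transition state.

Two molecules stand at the end here too. One is the piece of chain made of C5, C14 and C4: C4 is now a methyl group that holds the former H10, and C5 keeps the amino group on its new double bond to C14, an enamine again. The other holds the methylene end, C12 and N10 with its methyl group. C12 there has a double bond on each side, one to carbon and one to nitrogen. This product is a ketenimine.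

Laid beside each other, the drawings count alike in one respect: in each reaction one bond forms and two break. The ring of reacting atoms has four members in the first reaction and six in the second. The first reaction has one bond that changes its order and the second has three. What travels in the first reaction is a cyano carbon, passed between two nitrogens; what travels in the second is a hydrogen, passed from nitrogen to carbon. Each ends with a new carbon-nitrogen double bond, in the amidine of the first reaction and in the ketenimine of the second.

For the second reaction, in kcal/mol: 63.8 in electronic energy, 58.3 with zero-point energy, 58.5 as an enthalpy, 58.2 as a free energy (harmonic, 1 atm), 58.2 as a free energy (low modes after Grimme, 1 M).

Each drawing has one molecule on its left-hand side. From 1 atm to 1 M neither free-energy barrier moves: in each reaction one species becomes one saddle point. What is left of the last step once the standard state is set aside, +0.1 in the first reaction and 0.0 kcal/mol in the second, is the low modes' treatment after Grimme.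

Read side by side, in the second reaction a hydrogen is among the atoms whose bonds form or break, in the first reaction none is; both start from one molecule and end as more than one; the two are paired because their electronic barriers lie within 5.0 kcal/mol, their heavy atoms within three, they share no molecule and are not of one class. In electronic energy the second reaction's barrier is the higher by 1.8 kcal/mol; in free energy (low modes after Grimme, 1 M) the first reaction's is, by 2.0 kcal/mol: the order has turned round. Zero-point energy gives +3.4, the step to enthalpy -0.4, the step to free energy +0.7 and the last step +0.1 kcal/mol to the first reaction's barrier less the second's: in sum +3.8 kcal/mol, from -1.8 kcal/mol in electronic energy to +2.0 kcal/mol in free energy (low modes after Grimme, 1 M); a plus raises the first reaction's barrier against the second's. No other step moves the gap as far as zero-point energy does; in 81 of every 100 pairs of this kind (a hydrogen at the changing bonds in one reaction alone; both from one molecule to more than one) drawn as this one is, computed alike, in which one step leads at all, the same step leads. Adding zero-point energy moves the second reaction's barrier by -5.5 and the first reaction's by -2.1 kcal/mol: the second reaction's step is the lower by 3.4 kcal/mol.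

The N10-H10 bond sits on the enamine nitrogen of the reactant, next to the carbon C12 that bears the methylene end. The first reaction has eight modes above 2,500 cm-1 in the reactant and eight at the saddle point; the second has twelve and eleven; in both the first count equals the number of bonds to hydrogen atoms; the second reaction has one such mode fewer at its saddle point and one bond to hydrogen that breaks, N10-H10; the first reaction has none fewer and none that breaks.

With the stretches of bonds to hydrogen counted apart from everything else, the modes above 2,500 cm-1 move the first reaction's barrier by +0.3 and the second's by -4.8 kcal/mol: the second reaction's part is the lower by 5.1 kcal/mol; all other modes together move the first's by -2.4 and the second's by -0.7 kcal/mol.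

The second reaction carries a hydrogen from nitrogen to carbon and the first carries a cyano carbon between two nitrogens, and in this pair, as in 82 of 100 of its kind, the lower zero-point step is that of the reaction with a hydrogen among the atoms whose bonds form or break; here every pair of the kind is counted, whichever step leads, and only the two zero-point steps are compared. Stretches of bonds to hydrogen make up the modes above 2,500 cm-1; the second reaction's saddle point has one such stretch fewer than the reactant, that of the bond to hydrogen that breaks, and that stretch's zero-point energy comes off the barrier; the modes above 2,500 cm-1 put 5.1 kcal/mol between the two zero-point steps, and all other modes together take back 1.7 kcal/mol of it.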